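Which bonds have to be made and which broken in `COC[C:3]#[N+:1][S-:7].C1COC([C:8]#[N:6])O1>>COC[c:3]1[n:1][s:7][c:8](C2OCCO2)[n:6]1`? Two have to be made, C3-N6 and S7-C8, and you will find none drawn as broken outright: C3-N1 and N6-C8, each a triple bond on the left, stand in the new ring on the right. Read the left side with care. C3 carries the methoxymethyl group and is joined to N1, which has a formal plus charge; N1 is joined to S7, which has a formal minus charge. In the other reactant, C8 carries the dioxolane ring and is joined to N6. What do you get once C3 is bonded to N6 and S7 to C8? You get a five-membered ring of C3, N1, S7, C8 and N6, with both substituents still in place. As drawn, from left to right, this step is a 1,3-dipolar cycloaddition of a nitrile sulfide to a cyano group.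

Now for the calculation. The saddle point and the minima on both sides were optimised at B3LYP-D3(BJ)/def2-SVP, and every other level you meet today is a single point on those geometries. So two questions are open. How high is the barrier at the geometry's own level? And how far does that number differ at the other levels?

Take the first question. What follows is electronic energy at B3LYP-D3(BJ)/def2-SVP in the gas phase, with each barrier counted from the separated molecules, wherever nothing else is named. From the two separate reactants, the calculation arrives at a 0.2 kcal/mol barrier at B3LYP-D3(BJ)/def2-SVP in the gas phase, in electronic energy, above the separated molecules. Does your starting point matter? Begin instead from the two partners lying together, and the saddle point stands at a 13.0 kcal/mol barrier at B3LYP-D3(BJ)/def2-SVP in the gas phase, in electronic energy, above the complex of the two partners. Counted from the complex of the two partners the barrier in electronic energy at B3LYP-D3(BJ)/def2-SVP in the gas phase is 12.8 kcal/mol higher than counted from the separated molecules. The depth of the complex is no sharp number here: in a double-zeta basis close partners borrow each other's basis functions, and that lowers both the complex and the transition state by a few kcal/mol against the separated molecules.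

And the whole step, from the two reactants to the finished ring? Here you have a reaction energy of -56.0 kcal/mol at B3LYP-D3(BJ)/def2-SVP in the gas phase, in electronic energy, between the separate, relaxed molecules of the two sides.

Now keep the geometries and change the level. What does M06-2X/6-31G(d) make of this saddle point? It returns a 4.1 kcal/mol barrier at M06-2X/6-31G(d)//B3LYP-D3(BJ)/def2-SVP in the gas phase, in electronic energy, above the separated molecules, and for the whole step a reaction energy of -56.6 kcal/mol at M06-2X/6-31G(d)//B3LYP-D3(BJ)/def2-SVP in the gas phase, in electronic energy, between the separate, relaxed molecules of the two sides. Set against B3LYP-D3(BJ)/def2-SVP, M06-2X/6-31G(d)//B3LYP-D3(BJ)/def2-SVP raises the barrier, counted from the separated molecules, by 3.9 kcal/mol; both barriers are in electronic energy in the gas phase.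

Exchange the basis set of that level and you have M06-2X/def2-TZVP. What comes out there? For the barrier you read a 5.5 kcal/mol barrier at M06-2X/def2-TZVP//B3LYP-D3(BJ)/def2-SVP in the gas phase, in electronic energy, above the separated molecules, and for the whole step a reaction energy of -55.2 kcal/mol at M06-2X/def2-TZVP//B3LYP-D3(BJ)/def2-SVP in the gas phase, in electronic energy, between the separate, relaxed molecules of the two sides. Set against B3LYP-D3(BJ)/def2-SVP, M06-2X/def2-TZVP//B3LYP-D3(BJ)/def2-SVP raises the barrier, counted from the separated molecules, by 5.3 kcal/mol; both barriers are in electronic energy in the gas phase.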